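On the reacting atoms of `O=[S@:7]1[CH2:1][CH:5]=[CH:2][C@@H:9](c2ccccc2F)[O:3]1>>O=[S:7]=[O:3].Fc1ccccc1/[CH:9]=[CH:2]/[CH:5]=[CH2:1]`, the groups can be read off the drawing. C9 carries one hydrogen and a phenyl ring with a fluorine atom on the ring carbon ortho to the point of attachment. C1 is a methylene carbon with no substituent, bonded to S7 and C5. S7 carries an exocyclic oxygen atom besides its two ring bonds, to C1 and to O3. O3 bridges S7 and C9 and bears nothing else. C5 and C2 are the two alkene carbons of the ring, each with one hydrogen, and C2 stands next to the aryl-bearing C9. S7 and C9 are both drawn as stereocentres. As drawn, from left to right, this step is a retro-hetero-Diels-Alder loss of sulfur dioxide from a sultine to a diene.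

The reactant `O=[S@:7]1[CH2:1][CH:5]=[CH:2][C@@H:9](c2ccccc2F)[O:3]1` is a six-membered ring, made up of S7, C1, C5, C2, C9 and O3 in that sequence. One molecule gives two: sulfur dioxide, `O=[S:7]=[O:3]`, and the diene `[CH2:1]=[CH:5]/[CH:2]=[CH:9]/c1ccccc1F`. Two bonds of the ring are cut. C1-S7 breaks, which frees the methylene end of the carbon chain from sulfur. C9-O3 breaks, which frees the aryl-bearing end of the chain from oxygen. S7 keeps both of its oxygen atoms, the exocyclic one and O3, and O3-S7 rises to a double bond. The four carbons C1, C5, C2 and C9 stay joined as a chain and leave as the diene. Within that chain, C1-C5 rises to a double bond, C2-C9 rises to a double bond, and C5-C2 drops to a single bond. In the diene, C1 is an unsubstituted methylene terminus, and C9 is the opposite terminus, still bearing its hydrogen and the fluorinated phenyl ring. The phenyl ring and its fluorine atom are untouched by the step. At the saddle point the reacting atoms form a ring of six atoms, and the shape is endo.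

Counted from the minimum at the reactant end of the path, the energies are electronic, at B3LYP-D3(BJ)/def2-SVP in the gas phase; how far a bond has come is measured by the share made of its change in Wiberg bond order from end to end of the path. 16.3 kcal/mol is the barrier, +4.4 kcal/mol the reaction energy. The saddle point in numbers: C1-S7 2.18 Å (bond order 0.48) and C9-O3 1.96 Å (bond order 0.40). 51%: so far, on the mean, the two breaking bonds have come at the saddle point; over 134 steps of the class, computed alike, the median is 55%, and the middle eight tenths run from 52% to 57%: this step lies at the lower edge of that span, within a point of its end. Cut in two at their median reaction energy, +6.8 kcal/mol, these steps part so: the less uphill half has its saddle points at a median of 54%, the other half at 56%: in this class the bonds have come less far at the saddle points of the less uphill steps; this step is of the less uphill half. The 159 classes computed alike, cut in three by their median reaction energies: in the most downhill third (-108.0 kcal/mol to -34.6 kcal/mol) the classes' saddle points lie at a median of 26%, in the middle third at 39%, in the third at the uphill end (-9.5 kcal/mol to +38.3 kcal/mol) at 51%; this step's class, at +6.8 kcal/mol, is of the last third; for related steps textbooks know this direction, the more downhill the earlier the saddle point, as the Hammond postulate. In this step's class the bonds have come within 3 points of the class's median in eight of ten or more of the steps: so much to allow for on a next step of the class; less far the less uphill that next step is.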